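`CC(=O)OC[C:1](=[CH2:4])[CH2:2][B-:9](F)(F)[N+:5](C)=[CH2:6]`

Six atoms make up the ring in which the bonds change: C4, C1, C2, B9, N5 and C6. The drawn reaction is `CC(=O)OC[C:1](=[CH2:4])[CH2:2][B-:9](F)(F)[N+:5](C)=[CH2:6]>>CC(=O)OC[C:1]([CH2:4][CH2:6][N:5](C)[B:9](F)F)=[CH2:2]`. As drawn, from left to right, this step is a transfer of the allyl group from boron to the imine carbon within the adduct of an allylborane with an imine, over a ring of six, giving an aminoborane.

What stands on these atoms? C1 is double-bonded to the methylene end C4 and bears a methylene that links it to the ester group. C2 is a methylene joining C1 to B9. B9 carries two fluorines and a formal negative charge. N5 carries a methyl group, a formal positive charge and a double bond to the methylene end C6.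

Which bonds have to change? C4-C6 forms and C2-B9 breaks. C1-C2 rises to a double bond, while C4-C1 and N5-C6 each drop to a single bond. B9-N5 is drawn single on both sides.

How long are the two key bonds at the saddle point, where the ring is a chair? The optimised structure has lengths of 2.03 Å for C4-C6 and 1.80 Å for C2-B9 at the transition state. The ends of the path have C2-B9 at 1.64 Å at the reactant end of the path and C4-C6 at 1.55 Å at the product end of the path.

How far has each bond come? The charges are IAO charges and the bond orders are of Wiberg's kind, in the IAO basis, at B3LYP-D3(BJ)/def2-SVP. C4-C6 has covered 47% of the way to its product bond order at the transition state, and C2-B9 has covered 28% of the way to its product bond order. Put directly, at the transition state, C2-B9 is less advanced than C4-C6.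

What of the other ring bonds? The saddle point carries a C1-C2 bond order of 1.28 at the transition state and a C4-C1 bond order of 1.42. The link between boron and nitrogen stands with a B9-N5 bond order of 0.86.

What happens to the charge on the carbon of the former imine? The calculation has C6 with a charge of -0.04 e at the reactant end of the path, then C6 with a charge of -0.09 e at the transition state.

Where on the path does the saddle point lie? On average the two forming and breaking bonds stand at 38% of their change in bond order, and this is an early transition state. Along the path the bonds change in one stage, with a synchronicity of 0.75 at the transition state.

How high is the climb? The setting, unless another is named: free energy (low modes after Grimme, 1 M), ωB97M-V/def2-TZVP//B3LYP-D3(BJ)/def2-SVP, the gas phase, with a barrier measured from the reactant at its lowest located minimum. The step costs a 10.3 kcal/mol barrier above the reactant at its lowest located minimum, in free energy (low modes after Grimme, 1 M) at ωB97M-V/def2-TZVP//B3LYP-D3(BJ)/def2-SVP in the gas phase.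

Where does it end? The step closes with a reaction energy that comes to -19.2 kcal/mol between the reactant and the product, each at its lowest located minimum, in free energy (low modes after Grimme, 1 M) at ωB97M-V/def2-TZVP//B3LYP-D3(BJ)/def2-SVP in the gas phase.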